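`O=c1o[c:3](C(F)(F)F)[cH:6][cH:5][cH:2]1.CO[C:8]#[C:7]C>>CO[C:8]1=[C:7](C)[C@:3]2(C(F)(F)F)OC(=O)[C@H:2]1[CH:5]=[CH:6]2`

`C[c:3]1oc(=O)[cH:2][cH:5][cH:6]1.CO[C:8]#[C:7]C>>CO[C:8]1=[C:7](C)[C@:3]2(C)OC(=O)[C@H:2]1[CH:5]=[CH:6]2`

Read from left to right, both reactions drawn here are of one class: each is a Diels-Alder reaction of a 2-pyrone with an alkyne.

Same in both reactions: the alkyne, and all of the pyrone apart from the group on C3. The alkyne carries a methoxy group on C8 and a methyl group on C7. The pyrone ring runs: a carbonyl carbon, the ring oxygen, then C3, C6, C5 and C2, with C2 bonded back to the carbonyl carbon. Those four labelled carbons are the diene, drawn with double bonds C6-C3 and C2-C5 and a single bond C5-C6. Two bonds form, C2-C8 and C3-C7, and none breaks as drawn. C6-C3 and C2-C5 each drop to a single bond, C5-C6 rises to a double bond, and the triple bond C8-C7 becomes a double bond.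

The one change: the trifluoromethyl member has a trifluoromethyl group on C3, and the methyl member has a methyl group there. C3 is the ring carbon bonded to the ring oxygen. The group stands on a reacting atom: C3 gains the bond to C7.

Each product is a bicyclic lactone with bridgeheads C2 and C3. Three bridges join them: C5 and C6; C7 and C8; and the carbonyl carbon with the ring oxygen. The methoxy group stays on C8, the methyl group on C7.

Both levels are asked on one set of geometries, optimised at B3LYP-D3(BJ)/def2-SVP; a gap is called only where it is larger than 1.0 kcal/mol; every barrier below is an electronic energy in the gas phase; both members' barriers are counted from the separated molecules. For the trifluoromethyl member the barrier at M06-2X/def2-TZVP is 25.1 kcal/mol, for the methyl member it is 26.7 kcal/mol: the two lie 1.6 kcal/mol apart, and the trifluoromethyl member has the lower barrier. The trifluoromethyl member comes to a barrier of 24.0 kcal/mol at ωB97M-V/def2-TZVP, the methyl member to one of 25.7 kcal/mol: the two lie 1.7 kcal/mol apart, and the trifluoromethyl member has the lower barrier. With the change of level the trifluoromethyl member's barrier moves by -1.1 kcal/mol and the methyl member's by -1.0 kcal/mol: the gap (the methyl member's barrier less the trifluoromethyl member's) goes from +1.6 kcal/mol to +1.7 kcal/mol and so moves by 0.1 kcal/mol. Taking the counted pairs of the class together, 533 pairs of 315 reactions, a barrier's move has a median size of 0.5 kcal/mol, a gap's move one of 0.3 kcal/mol, and eight of ten gaps move by no more than 0.6 kcal/mol; counted over the 319 pairs whose gap is called at M06-2X/def2-TZVP: the same order at ωB97M-V/def2-TZVP in 273, the other order in none, too close to call in 46; this pair is among those counted. As for a further pair of this class, the gap at M06-2X/def2-TZVP stands for the gap at ωB97M-V/def2-TZVP, give or take 0.6 kcal/mol in eight cases of ten; a single barrier moves further, though by less than twice as much: 0.5 kcal/mol in the median against 0.3 kcal/mol; none of these numbers says how accurate either level is. For this pair the gap's move is 0.1 kcal/mol: within the 0.6 kcal/mol of eight in ten; the pair's order holds: the trifluoromethyl member has the lower barrier at M06-2X/def2-TZVP and at ωB97M-V/def2-TZVP.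

How often such an estimate holds was counted on some computed cases of the class; for further cases it may hold less often.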